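`COC(=O)[C:2](C(C)=O)=[N+:1]=[N-:4].c1coc([C:3]#[CH:5])c1`

The ring in which the bonds change holds five atoms, C2, N1, N4, C3 and C5, and the reaction as drawn carries these labels: `COC(=O)[C:2](C(C)=O)=[N+:1]=[N-:4].c1coc([C:3]#[CH:5])c1>>COC(=O)[C@:2]1(C(C)=O)[N:1]=[N:4][C:3](c2ccco2)=[CH:5]1`. The step drawn here, read from left to right, is a 1,3-dipolar cycloaddition of a diazo compound to an alkyne. On the left stands `COC(=O)[C:2](=[N+:1]=[N-:4])C(C)=O`. Its C2 bears an ester group and an acetyl group and is doubly bonded to N1, the central nitrogen; N1 is joined in turn to N4, the terminal nitrogen, and the drawing puts a positive formal charge on N1 and a negative one on N4. The second partner is `[CH:5]#[C:3]c1ccco1`, in which a furan ring stands on C3 and a hydrogen on C5, the two carbons being joined by a triple bond. On the right stands `COC(=O)[C@@:2]1(C(C)=O)[CH:5]=[C:3](c2ccco2)[N:4]=[N:1]1`. Two bonds form: C2-C5 and N4-C3. The five atoms then make one ring, in which C2 is bound to N1 and C5 and keeps the ester and acetyl groups, while C3 keeps the furan ring and C5 its hydrogen. Of the bonds already present, C2-N1 drops to a single bond, and C5-C3 is drawn as a double bond on the right. The formal charges on N1 and N4 are gone from the drawing.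

What the drawings leave open is the energy along the way and the state of the bonds at each place on it. For the energies that enter below, unless something else is named, barriers are counted from the complex of the two partners and given in electronic energy, in the gas phase, at B3LYP-D3(BJ)/def2-SVP. Likewise, by bond order is meant the Wiberg bond order in the IAO basis.

In the calculation, with the eye on the atom pairs of C2-C5 and N4-C3, once 4% of the stretch of the path in which the bonds change lies behind, the electronic energy at B3LYP-D3(BJ)/def2-SVP in the gas phase has come to 15.8 kcal/mol above the complex of the two partners; C2-C5 measures 2.51 Å (bond order 0.07), N4-C3 measures 2.58 Å (0.06). Where does the transition state lie? The transition state lies at 34% of the stretch of the path in which the bonds change. What are the lengths and bond orders of C2-C5 and N4-C3 there? Once 34% of the stretch of the path in which the bonds change lies behind, the electronic energy at B3LYP-D3(BJ)/def2-SVP in the gas phase has come to 23.3 kcal/mol above the complex of the two partners; C2-C5 measures 2.17 Å (bond order 0.32), N4-C3 measures 2.26 Å (0.28). How high does the energy stand at this saddle point? The path has a barrier that comes to 23.3 kcal/mol in electronic energy above the complex of the two partners at B3LYP-D3(BJ)/def2-SVP in the gas phase, set beside a barrier that comes to 25.4 kcal/mol in electronic energy above the complex of the two partners at ωB97M-V/def2-TZVP//B3LYP-D3(BJ)/def2-SVP in the gas phase. Is this transition state early or late? Early or late is judged here by the bond orders: on average the two forming bonds have come 29% of their way at the transition state (early under 40%, late over 60%), which makes it early; the place on the way, in per cent of the stretch, is a second measure. Along the path the bonds change in one stage.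

Turning again to C2-C5 and N4-C3, once 98% of the stretch of the path in which the bonds change lies behind, the electronic energy at B3LYP-D3(BJ)/def2-SVP in the gas phase has come to 23.5 kcal/mol below the complex of the two partners; C2-C5 measures 1.53 Å (bond order 0.98), N4-C3 measures 1.52 Å (1.00). At 98% of that stretch the path is not yet at its end: the energy there lies 12.4 kcal/mol above the minimum at the product end of the path. The calculation arrives at a -35.9 kcal/mol reaction energy in electronic energy between the minima at the two ends of the path at B3LYP-D3(BJ)/def2-SVP in the gas phase.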